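We have the isopropyl member on the board, `CC(C)[C:8]1=[C:7](C)[CH2:1]N(C)[CH2:5]1`. C1 holds H1 and C5 holds H5, and both carbons are bonded to the ring nitrogen, which carries a methyl group. Between them lies the double bond from C7 to C8, with a second methyl group on C7 and the isopropyl group on C8. The step as drawn is `CC(C)[C:8]1=[C:7](C)[CH2:1]N(C)[CH2:5]1>>CC(C)[c:8]1[c:7](C)[cH:1]n(C)[cH:5]1.[H][H]`. We read it off plainly: H5-C5 breaks, C1-H1 breaks, H5-H1 forms, and the ring ends as a pyrrole.

The other member is `C[C:7]1=[C:8](Oc2ccccc2)[CH2:5]N(C)[CH2:1]1`, with a phenoxy group on C8. C8 holds neither departing hydrogen, but it is bonded to C5. The one change therefore sits next to a reacting atom.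

What should that do? The forecaster reasoned that the isopropyl group would be nearly neutral and would leave the barrier close to that of the bare ring. The phenoxy oxygen was expected to push lone-pair density into the double bond and lower the energy of the reactant appreciably. The forecaster thought that donation would count for less at the transition state. The forecaster concluded that the isopropyl member would have the lower barrier, and it guessed a size for the gap.

Energies are given in electronic energy at ωB97M-V/def2-TZVP//B3LYP-D3(BJ)/def2-SVP in the gas phase, unless something else is named, and a barrier is counted from the reactant at its lowest located minimum. The blind forecast that the isopropyl member would have the lower barrier holds: the barrier in electronic energy above the reactant at its lowest located minimum at ωB97M-V/def2-TZVP//B3LYP-D3(BJ)/def2-SVP in the gas phase for the isopropyl member, 48.9 kcal/mol, is lower than that for the phenoxy member, 50.2 kcal/mol. As for the size, the blind forecast of 1.5 kcal/mol for the gap by which the isopropyl member would lie below the other, both barriers taken in electronic energy above the reactant at its lowest located minimum at ωB97M-V/def2-TZVP//B3LYP-D3(BJ)/def2-SVP in the gas phase, came out 0.2 kcal/mol too large, which counts as a hit. Set side by side, the barrier in electronic energy above the reactant at its lowest located minimum at ωB97M-V/def2-TZVP//B3LYP-D3(BJ)/def2-SVP in the gas phase of the phenoxy member lies 1.3 kcal/mol above that of the isopropyl member.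

Now we look at the two saddle points. By bond order is meant the Wiberg bond order in the IAO basis, by charge the IAO charge, at B3LYP-D3(BJ)/def2-SVP. The change stands beside C5, and the bonds we want to see are H5-C5 and C1-H1. H5-C5 at the transition state of the isopropyl member, 1.51 Å, and C1-H1, 1.51 Å, are about the same, and at the transition state of the isopropyl member, H5-C5 and C1-H1 are about equally far along. Turning to the phenoxy member, H5-C5 at the transition state of the phenoxy member, 1.52 Å, and C1-H1, 1.50 Å, are about the same, and H5-C5 and C1-H1 are about equally far along at the transition state of the phenoxy member.

Across the pair, the two members are about the same in the H5-H1 distance, the H5-C5 distance, the C1-H1 distance, the charge on H5, the charge on C5, the charge on C1 and the charge on H1, all at the transition state. And where on the path do these saddle points stand? The transition state is central in both members.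

The step ends at the product ring plus hydrogen, and the reaction energy in electronic energy between the separate, relaxed molecules of the two sides at ωB97M-V/def2-TZVP//B3LYP-D3(BJ)/def2-SVP in the gas phase for the phenoxy member, 10.8 kcal/mol, is higher than that for the isopropyl member, 8.7 kcal/mol. Finally the board takes a second pair of barriers: the barrier in electronic energy above the reactant at its lowest located minimum at B3LYP-D3(BJ)/def2-SVP in the gas phase for the phenoxy member, 47.6 kcal/mol, is higher than that for the isopropyl member, 46.3 kcal/mol.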